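`[BH3-:1][NH3+:8].FC(F)[C:5](c1ccc(Br)cc1)=[O:7]>>[BH2:1][NH2:8].FC(F)[C@@H:5](c1ccc(Br)cc1)[OH:7]`

`[BH3-:1][NH3+:8].FC(F)[C:5](C1CCCC1)=[O:7]>>[BH2:1][NH2:8].FC(F)[C@H:5](C1CCCC1)[OH:7]`

The pair shown is made of two reactions of a single class: from left to right as drawn, a transfer of two hydrogens from an amine borane to a carbonyl group each time.

One group is changed between the two reactions: the group on C5 is 4-bromophenyl in the 4-bromophenyl member and cyclopentyl in the cyclopentyl member. The 4-bromophenyl group is a six-membered carbon ring with bromine para to the ring atom attached to C5; the cyclopentyl group is a saturated five-membered carbon ring. On the left-hand side of each member stand two molecules: the amine borane, with B1 bonded to N8, and a carbonyl compound whose C5 is doubly bonded to O7 and also carries a difluoromethyl group. On the right-hand side stand a neutral compound of B1 and N8, each with two hydrogens, and an alcohol. The amine borane has a negative formal charge on B1 and a positive one on N8; the right-hand side has neither. In both members, two bonds form, H1-C5 and H8-O7, and two break, B1-H1 and H8-N8. C5-O7 drops to a single bond. On each side the changed group is bonded directly to C5, an atom whose bonds change, and stands two bonds from O7.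

A reaction energy is, for both members, the difference between the separate, relaxed molecules of the two sides, left-hand side subtracted from right-hand side; the structures of reactants and products were optimised once, at B3LYP-D3(BJ)/def2-SVP, and both levels use them; what is compared throughout is the electronic reaction energy in the gas phase; a difference of 1.0 kcal/mol or less is too close to call; above that, the lower reaction energy is the more negative or less positive one. At B3LYP-D3(BJ)/def2-SVP the 4-bromophenyl member shows a reaction energy of -22.4 kcal/mol, the cyclopentyl member one of -24.8 kcal/mol; the two differ by 2.4 kcal/mol, with the cyclopentyl member the lower. At ωB97M-V/def2-TZVP the reaction energy of the 4-bromophenyl member is -25.5 kcal/mol and that of the cyclopentyl member -26.9 kcal/mol; the two differ by 1.4 kcal/mol, with the cyclopentyl member the lower. Run the cyclopentyl member's reaction forwards and the 4-bromophenyl member's backwards, on paper: the energy of that exchange is the cyclopentyl member's reaction energy less the 4-bromophenyl member's. The 4-bromophenyl member's reaction energy shifts by -3.1 kcal/mol between B3LYP-D3(BJ)/def2-SVP and ωB97M-V/def2-TZVP; the cyclopentyl member's shifts by -2.1 kcal/mol: the difference goes from -2.4 kcal/mol to -1.4 kcal/mol, a change of 1.0 kcal/mol. For 271 pairs from 249 reactions of the class, the median sizes are 1.7 kcal/mol for the shift of a reaction energy and 0.5 kcal/mol for the change of a difference; in eight pairs out of ten the change stays at 1.3 kcal/mol or less; of 198 pairs with a lower member at B3LYP-D3(BJ)/def2-SVP, that member is still the lower at ωB97M-V/def2-TZVP in 183, the other one in none, and the call is too close in 15; that count includes this pair. For one more pair from the class, take the difference at ωB97M-V/def2-TZVP to be its value at B3LYP-D3(BJ)/def2-SVP: within 1.3 kcal/mol of that value eight times out of ten; of the 198 ranked pairs the ranking survives in 183; one reaction energy alone shifts by 1.7 kcal/mol in the median, at least double the 0.5 kcal/mol of a difference; the counts compare one setting with the other and give no verdict on either level. Carried over unchanged, this pair's difference would be off by 1.0 kcal/mol, within the 1.3 kcal/mol allowed; the cyclopentyl member stays the lower member, at B3LYP-D3(BJ)/def2-SVP and at ωB97M-V/def2-TZVP.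

How often such an estimate holds was counted on some computed cases of the class; for further cases it may hold less often.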